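`FC(F)(F)/[CH:7]=[CH:1]/[CH:3]=[CH2:8].c1cc(C[CH:4]=[O:2])ccn1`

Let us begin with what is on the board. The diene carries the trifluoromethyl group on C7, one of its two ends, and its other end, C8, is a bare methylene. The aldehyde has its carbonyl carbon C4 bonded to O2 and to a methylene that bears a pyridine ring. Drawn in full, the step is `FC(F)(F)/[CH:7]=[CH:1]/[CH:3]=[CH2:8].c1cc(C[CH:4]=[O:2])ccn1>>FC(F)(F)[C@H:7]1[CH:1]=[CH:3][CH2:8][O:2][C@@H:4]1Cc1ccncc1`. The step drawn here, read from left to right, is a hetero-Diels-Alder reaction of a diene with a heterodienophile. C7-C4 forms and C8-O2 forms, so a six-membered ring closes with O2 in it. C1-C3 rises to a double bond, while C7-C1, C3-C8 and C4-O2 each drop to a single bond.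

How hard should this be from the drawing alone? The forecaster reasoned that a plain alkyl aldehyde with no activation at its carbonyl would be a poor dienophile. It reasoned that the trifluoromethyl group would drain electron density from the diene and weaken its donation into the carbonyl. It expected both features to push the barrier upward. The forecaster thought that the strong carbonyl pi bond would make the exchange for two sigma bonds less rewarding than in the all-carbon case. It expected a moderately exothermic step.

Now we need a common footing. Here the level is ωB97M-V/def2-TZVP//B3LYP-D3(BJ)/def2-SVP in the gas phase, energies are told in electronic energy and a barrier is measured from the separated molecules, save where something else is named. This step's numbers are for its exo transition state, which lies above the endo one. The calculation gives a barrier of 23.9 kcal/mol at ωB97M-V/def2-TZVP//B3LYP-D3(BJ)/def2-SVP in the gas phase, in electronic energy, above the separated molecules. The blind forecast of 31.0 kcal/mol for the barrier in electronic energy above the separated molecules at ωB97M-V/def2-TZVP//B3LYP-D3(BJ)/def2-SVP in the gas phase lies 7.1 kcal/mol over the calculated value.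

Let us walk along the kinds of energy from that bare value. With zero-point energy we reach a barrier of 26.3 kcal/mol at ωB97M-V/def2-TZVP//B3LYP-D3(BJ)/def2-SVP in the gas phase, in electronic energy with zero-point energy, above the separated molecules. Enthalpy brings us to a barrier of 25.2 kcal/mol at ωB97M-V/def2-TZVP//B3LYP-D3(BJ)/def2-SVP in the gas phase, in enthalpy, above the separated molecules. Then we write down a barrier of 40.8 kcal/mol at ωB97M-V/def2-TZVP//B3LYP-D3(BJ)/def2-SVP in the gas phase, in free energy (harmonic, 1 atm), above the separated molecules.

The treatment of low modes after Grimme places each vibration's entropy between that of a harmonic oscillator and that of a free rotor, the closer to the rotor the softer the vibration, while zero-point energy and enthalpy stay harmonic. That treatment gives a barrier of 41.5 kcal/mol at ωB97M-V/def2-TZVP//B3LYP-D3(BJ)/def2-SVP in the gas phase, in free energy (low modes after Grimme, 1 atm), above the separated molecules.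

The standard state is the next thing on our list. Here we note a barrier of 38.9 kcal/mol at ωB97M-V/def2-TZVP//B3LYP-D3(BJ)/def2-SVP in the gas phase, in free energy (harmonic, 1 M), above the separated molecules. Beside it stands a barrier of 39.6 kcal/mol at ωB97M-V/def2-TZVP//B3LYP-D3(BJ)/def2-SVP in the gas phase, in free energy (low modes after Grimme, 1 M), above the separated molecules.

From where do we count, though? The two partners also form a complex, and that minimum is a starting point of its own. From it the computed climb is a barrier of 28.5 kcal/mol at ωB97M-V/def2-TZVP//B3LYP-D3(BJ)/def2-SVP in the gas phase, in electronic energy, above the complex of the two partners. The same complex also offers a barrier of 33.1 kcal/mol at ωB97M-V/def2-TZVP//B3LYP-D3(BJ)/def2-SVP in the gas phase, in free energy (harmonic, 1 M), above the complex of the two partners.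

Now, where does the step lead? The path shows a reaction energy of -25.1 kcal/mol at ωB97M-V/def2-TZVP//B3LYP-D3(BJ)/def2-SVP in the gas phase, in electronic energy, between the minima at the two ends of the path. The geometry level shows a reaction energy of -22.3 kcal/mol at B3LYP-D3(BJ)/def2-SVP in the gas phase, in electronic energy, between the minima at the two ends of the path. The two sides show a reaction energy of -29.7 kcal/mol at ωB97M-V/def2-TZVP//B3LYP-D3(BJ)/def2-SVP in the gas phase, in electronic energy, between the separate, relaxed molecules of the two sides. The blind forecast of -16.0 kcal/mol for the reaction energy in electronic energy between the separate, relaxed molecules of the two sides at ωB97M-V/def2-TZVP//B3LYP-D3(BJ)/def2-SVP in the gas phase lies 13.7 kcal/mol over the calculated value.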